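Which number is "the barrier" of this ring opening, when I keep finding several of them?

Let us start from the drawing. `N#C[C@H:4]1[C:7](=O)[CH:3]=[C:2]1c1ccncc1>>N#C/[CH:4]=[C:2](\c1ccncc1)[CH:3]=[C:7]=O` The left side holds a four-membered ring. Its atoms are C2, C3, C4 and C7. C7 carries the carbonyl oxygen, C4 carries the cyano group and one hydrogen, and C2 carries a pyridine ring. C2 and C3 share the double bond of the ring. Going to the right, C7-C4 breaks and C3-C2 drops to a single bond. C2-C4 rises to a double bond, and so does C7-C3.

The step drawn here, read from left to right, is an electrocyclic ring opening of a cyclobutenone to a vinylketene.

How high is the climb to the saddle point of this step? And how far does that number move when the kind of energy, the level or the medium changes?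

Start with one convention: what follows is electronic energy at ωB97M-V/def2-TZVP on geometries from B3LYP-D3(BJ)/def2-SVP in the gas phase, with each barrier counted from the minimum at the reactant end of the path, wherever nothing else is named. The ring opening has a barrier that comes to 21.6 kcal/mol in electronic energy above the minimum at the reactant end of the path at ωB97M-V/def2-TZVP//B3LYP-D3(BJ)/def2-SVP in the gas phase.

Now the kinds of energy, one at a time. Zero-point energy comes in first, and the step has a barrier that comes to 20.1 kcal/mol in electronic energy with zero-point energy above the minimum at the reactant end of the path at ωB97M-V/def2-TZVP//B3LYP-D3(BJ)/def2-SVP in the gas phase. Enthalpy comes next, with a barrier that comes to 20.1 kcal/mol in enthalpy above the minimum at the reactant end of the path at ωB97M-V/def2-TZVP//B3LYP-D3(BJ)/def2-SVP in the gas phase. Then the step shows a barrier that comes to 20.3 kcal/mol in free energy (harmonic, 1 atm) above the minimum at the reactant end of the path at ωB97M-V/def2-TZVP//B3LYP-D3(BJ)/def2-SVP in the gas phase. Switching the standard state gives a barrier that comes to 20.3 kcal/mol in free energy (harmonic, 1 M) above the minimum at the reactant end of the path at ωB97M-V/def2-TZVP//B3LYP-D3(BJ)/def2-SVP in the gas phase.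

The treatment of low modes after Grimme gives each vibration an entropy between that of a harmonic oscillator and that of a free rotor, closer to the rotor the softer the vibration, while zero-point energy and enthalpy stay harmonic. That treatment gives a barrier that comes to 20.2 kcal/mol in free energy (low modes after Grimme, 1 atm) above the minimum at the reactant end of the path at ωB97M-V/def2-TZVP//B3LYP-D3(BJ)/def2-SVP in the gas phase. With the other standard state, the step has a barrier that comes to 20.2 kcal/mol in free energy (low modes after Grimme, 1 M) above the minimum at the reactant end of the path at ωB97M-V/def2-TZVP//B3LYP-D3(BJ)/def2-SVP in the gas phase.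

What about the level of theory? Level after level on the same structures (the saddle point and the minima on both sides, from B3LYP-D3(BJ)/def2-SVP), the barrier in electronic energy above the minimum at the reactant end of the path in the gas phase reads 17.9 kcal/mol at B3LYP-D3(BJ)/def2-SVP, 20.8 kcal/mol at M06-2X/6-311+G(d,p), 21.9 kcal/mol at M06-2X/6-31G(d), 20.7 kcal/mol at PBE0-D3(BJ)/def2-SVP and 21.6 kcal/mol at ωB97M-V/def2-TZVP. Set against the geometry's own level, going from B3LYP-D3(BJ)/def2-SVP to M06-2X/6-311+G(d,p)//B3LYP-D3(BJ)/def2-SVP, in electronic energy in the gas phase, raises the barrier, counted from the minimum at the reactant end of the path, by 2.9 kcal/mol. In the same way, going from B3LYP-D3(BJ)/def2-SVP to M06-2X/6-31G(d)//B3LYP-D3(BJ)/def2-SVP, in electronic energy in the gas phase, raises the barrier, counted from the minimum at the reactant end of the path, by 4.0 kcal/mol. Likewise, going from B3LYP-D3(BJ)/def2-SVP to PBE0-D3(BJ)/def2-SVP//B3LYP-D3(BJ)/def2-SVP, in electronic energy in the gas phase, raises the barrier, counted from the minimum at the reactant end of the path, by 2.8 kcal/mol.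

Now the medium. At B3LYP-D3(BJ)/def2-SVP, in electronic energy, a conductor-like polarizable continuum model of toluene in place of the gas phase moves the barrier, counted from the minimum at the reactant end of the path, by 0.5 kcal/mol: the two values count as about the same. Next, at B3LYP-D3(BJ)/def2-SVP, in electronic energy, a conductor-like polarizable continuum model of acetonitrile in place of the gas phase moves the barrier, counted from the minimum at the reactant end of the path, by 0.9 kcal/mol: the two values count as about the same. And at B3LYP-D3(BJ)/def2-SVP, in electronic energy, the SMD (solvation model based on density) continuum model of acetonitrile in place of the gas phase raises the barrier, counted from the minimum at the reactant end of the path, by 1.5 kcal/mol.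

Where does the step lead? The opening shows a reaction energy that comes to -4.9 kcal/mol in electronic energy between the minima at the two ends of the path at B3LYP-D3(BJ)/def2-SVP in the gas phase. The opening has a reaction energy that comes to -2.8 kcal/mol in electronic energy between the minima at the two ends of the path at ωB97M-V/def2-TZVP//B3LYP-D3(BJ)/def2-SVP in the gas phase.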